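`O=C(c1ccc(Oc2ccccc2)cc1Cl)c1c[nH]c2ncnc([NH:1][C@@H:6]3[CH2:4][O:5][C@@H:3]([CH2:7]O)[CH2:2][CH2:8]3)c12`

On both sides of this step every bond stays in place, the stereocentres at C3 and C6 keep their configuration, and the aromatic part of the molecule keeps its connectivity: `O=C(c1ccc(Oc2ccccc2)cc1Cl)c1c[nH]c2ncnc([NH:1][C@@H:6]3[CH2:4][O:5][C@@H:3]([CH2:7]O)[CH2:2][CH2:8]3)c12`. What happens here is a tetrahydropyran ring moving out of its chair. The ring in question runs C6-C4-O5-C3-C2-C8, and a bond from C8 to C6 completes it. Structures and energies come from OrbMol v2, which is a neural network potential. The ring holds O5 as its sole oxygen, with C4 and C3 on either side of it, while C2 and C8 form the methylene stretch between C3 and C6. C3 and C6 stand opposite each other across the ring, and they are the only ring atoms that carry substituents. C6 bears N1, the amine nitrogen that joins the ring to a fused pyrrolopyrimidine. The pyrrole part of that system carries a ketone, and the ketone leads on to a benzene ring bearing chlorine and a phenoxy group. C3, beside O5, bears C7, the carbon of a hydroxymethyl group. The folding itself belongs to the ring bonds, and the substituents travel on C6 and C3.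

The drawing leaves several matters open. Which way do N1 and C7 point in the chair? What shape does the ring reach at the far end of the step? How does its pucker compare across the three points? How far above the start does the saddle point stand, and where does the step end?

The chair is the one in which N1 on C6 is equatorial and C7 on C3 is equatorial. From the chair the ring goes over to a twist-boat. The ring's puckering amplitude reads 0.58 Å at the saddle, against 0.56 Å in the chair and 0.75 Å in the twist-boat. These figures describe the ring alone, with the ketone arm and the hydroxymethyl group riding along on it. The potential was built to copy ωB97M-V in def2-TZVPD. The energies now in view belong to the same three points, taken in order along the path. The measure is gas-phase electronic energy, from the starting form, unless said otherwise. The path from the chair runs through a saddle point 8.9 kcal/mol above the start in electronic energy, with a free energy barrier of 8.9 kcal/mol at 298 K (low modes after Grimme) alongside it. One initial conformer lies behind the barrier. The step ends 5.3 kcal/mol above its start in electronic energy. In free energy at 298 K the end lies at 5.3 kcal/mol against the start. The twist-boat faces a barrier of 3.6 kcal/mol in electronic energy for the way back. Other ways out of this chair, and the other chair, were not computed.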